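In the reaction `c1cccc(c1)C[N:6]1C/C(C(=O)CC1)=C\c1[nH]ccc1.C[CH2:4][Br:5]>>C[CH2:4][N@@+:6]1(Cc2ccccc2)CCC(=O)/C(=C/c2ccc[nH]2)C1.[Br-:5]`, nitrogen N6 of the substrate carries a benzyl group and two ring methylene groups, and C4 of the bromoethane carries a methyl group and Br5. The substrate holds a six-membered ring with a ketone group, and a double bond outside that ring links it to a pyrrole ring. In the product N6 bears four carbon groups and a formal positive charge, and bromide stands apart as the anion. N6-C4 forms and C4-Br5 breaks. The drawing shows an SN2 attack on an alkyl halide by a tertiary amine. How high is the barrier of this step? Which kind of energy does such a number mean, and from which zero is it counted? Throughout, barriers count from the isolated molecules, in gas-phase electronic energy, unless noted. Both geometries and energies rest on OrbMol v2 (a neural network potential). The step has a barrier of 23.7 kcal/mol in electronic energy above the separated molecules. The next kind of energy on hand is free energy. The treatment of low modes after Grimme gives each vibration an entropy between that of a harmonic oscillator and that of a free rotor, closer to the rotor the softer the vibration, while zero-point energy and enthalpy stay harmonic. On the scale of free energy (low modes after Grimme, 298 K, 1 atm), the barrier counted from the separate molecules is 14.4 kcal/mol higher than in electronic energy. In these terms the step has a barrier of 38.1 kcal/mol in free energy above the separate molecules. From where is the barrier counted? For two partners there are two zeros. Counting from the partners' complex instead of the isolated molecules adds 7.4 kcal/mol to the electronic barrier. The step then has a barrier of 31.1 kcal/mol in electronic energy above the partners' complex. In free energy the same count comes to a barrier of 32.5 kcal/mol in free energy above the two partners' complex. The barrier belongs to one starting conformer. The potential imitates ωB97M-V in def2-TZVPD.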